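`[O:2]=[C:5]([NH:7][c:6]1cccc2[c:8]1C(C)(C)CCC2(C)C)[c:1]1[cH:4]cc(cc1)C(O)=O`

C5 holds O2 and C1, the first carbon of a benzoic acid ring. N7 holds H7 and C6, a carbon of a benzene ring fused to a saturated ring. Beside C6 sits C8, and C8 is bonded to a quaternary carbon with two methyl groups. Here is the whole molecule:

`[O:2]=[C:5]([NH:7][c:6]1cccc2[c:8]1C(C)(C)CCC2(C)C)[c:1]1[cH:4]cc(cc1)C(O)=O`

The moving part is the C5-N7 bond. The step is a turn about the bond from carbon to nitrogen in an N-aryl amide. I want to see who turns with it and what it costs. The energies and coordinates are those of OrbMol v2 (a neural network potential).

The forecaster worked blind, with a note on the starting form, the drawing and the kind of step, and no number. The forecaster took C5-N7 for the partial double bond of a secondary amide and judged that the barrier mainly paid for the lost overlap between the nitrogen lone pair and the carbonyl. The quaternary carbon at C8, it reasoned, held the nitrogen-bearing ring well out of the amide plane at the start, leaving the amide resonance fairly intact and pushing the barrier slightly above that of a flat anilide. Against that, it thought nitrogen would pyramidalise at the saddle and turn its freed lone pair toward the aryl ring's pi system, recovering some stabilisation. It also reckoned that the benzoyl ring, carrying its electron-poor acid group, would conjugate better with the carbonyl once the amide resonance was lost. The bare gas-phase molecule, it added, gave the polar ground state no outside stabilisation, which trimmed the barrier further. It settled on a barrier below that of a simple alkyl amide and on an axis stretching toward a single bond as nitrogen became pyramidal.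

Now the calculation. I start with the ends of the turn. C6 and H7 trade places: C6 is on the side of O2 in the starting form, H7 in the final form. I take the angles one at a time. The dihedral angle O2-C5-N7-H7 goes from about 165° through 66° at the top of the barrier to about 0°. The dihedral angle O2-C5-N7-C6 is about 5° in the starting form, -61° at the top of the barrier and about -160° in the final form. I picture the saddle from the carbonyl end. At the top of the barrier both groups on N7 lean toward O2, one on each face of the carbonyl plane.

What does the hinge itself do? In the starting form C5-N7 is 1.37 Å, at the top of the barrier 1.44 Å, in the final form 1.37 Å. I check the forecast here. The guess for the axis at the saddle point, 1.43 Å, ended up 0.01 Å too short. How does nitrogen respond? The total of the bond angles around N7 goes from 358° in the starting form to about 335° at the top of the barrier and to 358° in the final form. One neighbouring bond gets a look too. C5-C1 is 1.50 Å in the starting form, 1.49 Å at the top of the barrier and 1.50 Å in the final form.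

The two rings are still to check. The group joined through C6-N7 turns as well. In the starting form the tilt about C6-N7, counted from flat, is about 55°, at the top of the barrier about 45°, in the final form about 50°. A turn about C5-C1 comes with the motion. The tilt about C5-C1, counted from flat, reads about 5° at the top of the barrier, against about 30° in the starting form and about 35° in the final form.

A word on the method first. OrbMol v2 imitates ωB97M-V with def2-TZVPD. I keep that in mind and turn to the energy. Values are gas-phase electronic energy, measured from the first minimum, unless said otherwise. I read a barrier of 14.2 kcal/mol in electronic energy. The path was followed from one initial conformer. The guess for the barrier in electronic energy, 15.5 kcal/mol, came out 1.3 kcal/mol too high. Heat and entropy come next. I get 14.1 kcal/mol as the free energy of activation at 298 K and one atmosphere (Grimme's treatment of low modes).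

Now the two ends against each other. End minus start comes to 0.4 kcal/mol in electronic energy, and the two count as level. In free energy at 298 K the end lies at 1.1 kcal/mol against the start. One last note. Just one of the two ways over the top was computed.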